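I start with the drawing: `Cc1cc[c:6]([O:2]/[CH:4]=[N:9]/C)nc1>>Cc1cc[c:6]([N:9](C)[CH:4]=[O:2])nc1`. C6 is a carbon of a six-membered pyridine ring, and the ring nitrogen sits right next to it. C6 carries O2. O2 bridges to C4, which bears one hydrogen and a double bond to N9. N9 carries a methyl group. A second methyl group sits elsewhere on the ring.

Now the right side. C6 carries N9 there, and O2 has left it. So C6-N9 forms and C6-O2 breaks. O2-C4 rises to a double bond. C4-N9 drops to a single bond.

As drawn, from left to right, this step is a Chapman rearrangement.

What would one expect from these structures? The forecaster reasoned that N9 would attack C6 as an internal nucleophile with O2 as the leaving group. It pictured N9, C4, O2 and C6 tied together in one cycle. It argued that the ring nitrogen would take up the negative charge from the attack. It thought the tied cycle and the pivot of the imine double bond would push the barrier up. The forecaster expected a barrier above that of typical reactions, lowered somewhat by the ring. For the energy of the step, it reasoned that the carbonyl double bond of the amide would outweigh the imine double bond with its aryl ether. It expected the step to run downhill.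

I need a convention before I touch any energy: energies are given in electronic energy at ωB97M-V/def2-TZVP//B3LYP-D3(BJ)/def2-SVP in the gas phase, unless something else is named, and a barrier is counted from the reactant at its lowest located minimum. For the saddle point, the calculation arrives at a barrier in electronic energy above the reactant at its lowest located minimum at ωB97M-V/def2-TZVP//B3LYP-D3(BJ)/def2-SVP in the gas phase that comes to 40.7 kcal/mol. The blind forecast of 32.0 kcal/mol for the barrier in electronic energy above the reactant at its lowest located minimum at ωB97M-V/def2-TZVP//B3LYP-D3(BJ)/def2-SVP in the gas phase was 8.7 kcal/mol too low.

Now I walk through the kinds of energy, one at a time. Next in line stands a barrier in electronic energy with zero-point energy above the reactant at its lowest located minimum at ωB97M-V/def2-TZVP//B3LYP-D3(BJ)/def2-SVP in the gas phase that comes to 39.0 kcal/mol.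

The enthalpy of activation is the heat content of the saddle point minus that of the reactant, with zero-point and thermal terms included. Here I take a barrier in enthalpy above the reactant at its lowest located minimum at ωB97M-V/def2-TZVP//B3LYP-D3(BJ)/def2-SVP in the gas phase that comes to 38.9 kcal/mol. I move on and find a barrier in free energy (harmonic, 1 atm) above the reactant at its lowest located minimum at ωB97M-V/def2-TZVP//B3LYP-D3(BJ)/def2-SVP in the gas phase that comes to 39.6 kcal/mol. The low modes get their own treatment in a barrier in free energy (low modes after Grimme, 1 atm) above the reactant at its lowest located minimum at ωB97M-V/def2-TZVP//B3LYP-D3(BJ)/def2-SVP in the gas phase that comes to 39.2 kcal/mol. The standard state is my last switch, and there I note a barrier in free energy (harmonic, 1 M) above the reactant at its lowest located minimum at ωB97M-V/def2-TZVP//B3LYP-D3(BJ)/def2-SVP in the gas phase that comes to 39.6 kcal/mol. Beside it stands a barrier in free energy (low modes after Grimme, 1 M) above the reactant at its lowest located minimum at ωB97M-V/def2-TZVP//B3LYP-D3(BJ)/def2-SVP in the gas phase that comes to 39.2 kcal/mol.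

Where does the count start? The path begins at a minimum of its own, and from there I have a barrier in electronic energy above the minimum at the reactant end of the path at ωB97M-V/def2-TZVP//B3LYP-D3(BJ)/def2-SVP in the gas phase that comes to 41.6 kcal/mol.

Where does the step lead? The path ends with a -20.8 kcal/mol reaction energy in electronic energy between the minima at the two ends of the path at ωB97M-V/def2-TZVP//B3LYP-D3(BJ)/def2-SVP in the gas phase. The same two ends also show a -24.9 kcal/mol reaction energy in electronic energy between the minima at the two ends of the path at B3LYP-D3(BJ)/def2-SVP in the gas phase. The relaxed molecules give a -22.1 kcal/mol reaction energy in electronic energy between the separate, relaxed molecules of the two sides at ωB97M-V/def2-TZVP//B3LYP-D3(BJ)/def2-SVP in the gas phase. On the energy of the whole step, the blind forecast of -17.0 kcal/mol for the reaction energy in electronic energy between the separate, relaxed molecules of the two sides at ωB97M-V/def2-TZVP//B3LYP-D3(BJ)/def2-SVP in the gas phase was 5.1 kcal/mol too high.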